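Start with the ring of five atoms in which the bonds change, and look at it in the reaction as drawn: `COC(=O)C[N+:2](=[CH2:8])[O-:5].C1CC1[CH:1]=[CH2:3]>>COC(=O)C[N:2]1[CH2:8][CH2:3][C@@H:1](C2CC2)[O:5]1`. Which atoms are they? C8, N2 and O5 belong to the dipole `COC(=O)C[N+:2](=[CH2:8])[O-:5]`, and C3 and C1 belong to the alkene `C1CC1[CH:1]=[CH2:3]`. Two bonds form, C8-C3 and O5-C1, and these close the ring. C8-N2 and C3-C1 each drop to a single bond.

Now change one group. The cyclopropyl group on C1 gives way to a methylcarbamoyl group, and the alkene becomes `CNC(=O)[CH:1]=[CH2:3]`, with the reaction `COC(=O)C[N+:2](=[CH2:8])[O-:5].CNC(=O)[CH:1]=[CH2:3]>>CNC(=O)[C@H:1]1[O:5][N:2](CC(=O)OC)[CH2:8][CH2:3]1`. The dipole stays as it is, ester side chain on N2 included. Where does the change sit? Right on C1, an atom that gains a bond in this step, the one to O5. C3 stands next to it and takes the other new bond.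

That leaves you with three questions. What happens to the barrier? Does the new group leave its mark on C1 alone, or on C3 as well? And where does each step end?

A word on the energies: energies are given in electronic energy at ωB97M-V/def2-TZVP//B3LYP-D3(BJ)/def2-SVP in the gas phase and a barrier is counted from the separated molecules, unless something else is named. For the barrier, then, going from the cyclopropyl member to the methylcarbamoyl member lowers the barrier in electronic energy above the separated molecules at ωB97M-V/def2-TZVP//B3LYP-D3(BJ)/def2-SVP in the gas phase by 4.7 kcal/mol, from 10.9 kcal/mol to 6.2 kcal/mol.

Now go to the transition state of each member. You need a second convention here: the bond orders are of Wiberg's kind, in the IAO basis and the charges are IAO charges, at B3LYP-D3(BJ)/def2-SVP. Both members are exo, and the methylcarbamoyl member has its carbonyl group on C1 s-cis. Where on the path does each stand? The transition state is early in both members. How far have the new bonds C8-C3 and O5-C1 come, and what do the dipole's atoms C8 and O5 carry? The two members are about the same in the share of its change in bond order that C8-C3 has made, the share of its change in bond order that O5-C1 has made, the charge on C8 and the charge on O5, all at the transition state.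

What differs, then? Go to the atom that carries the group. The charge on C1 at the transition state of the methylcarbamoyl member, -0.15 e, is more negative than that at the transition state of the cyclopropyl member, -0.07 e. Now step across the old double bond to its methylene end. The charge on C3 at the transition state of the cyclopropyl member, -0.33 e, is more negative than that at the transition state of the methylcarbamoyl member, -0.29 e.

Where does each step end? The products are `COC(=O)CN1CC[C@@H](C2CC2)O1` and `CNC(=O)[C@@H]1CCN(CC(=O)OC)O1`, each with its group on the carbon next to the ring oxygen. The reaction energy in electronic energy between the separate, relaxed molecules of the two sides at ωB97M-V/def2-TZVP//B3LYP-D3(BJ)/def2-SVP in the gas phase for the cyclopropyl member, -37.5 kcal/mol, is higher than that for the methylcarbamoyl member, -41.6 kcal/mol.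

Finally, you can set the two barriers side by side with the method that made the geometries: the barrier in electronic energy above the separated molecules at B3LYP-D3(BJ)/def2-SVP in the gas phase for the methylcarbamoyl member, 0.1 kcal/mol, is lower than that for the cyclopropyl member, 4.8 kcal/mol.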